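What happens to the atoms in this silyl compound, and how high is the barrier of the step?

Let us begin with what stands on the reacting atoms in the step as drawn: `C[Si:1](C)(C)[N:9](c1cccc(F)c1)[CH:3]=[O:4]>>C[Si:1](C)(C)[O:4]/[CH:3]=[N:9]/c1cccc(F)c1`. On the left, N9 holds three groups: the trimethylsilyl group through Si1, the formyl group through C3, and a phenyl ring that carries a fluorine meta to the nitrogen. The step drawn here, read from left to right, is a 1,3-shift of a silyl group from nitrogen to oxygen.

Now take the left-hand molecule atom by atom. Si1 has four bonds, three to methyl carbons and one to N9. N9 has no hydrogen, and its three bonds are all single as drawn. C3 bears one hydrogen, a single bond to N9 and a double bond to O4. O4 is bonded to C3 alone, and it is the atom that receives the silicon. Neither structure holds a formal charge, and the two sides are isomers: every atom on the left is there on the right.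

Four bonds change, all of them among the same four atoms. Si1-N9 breaks and Si1-O4 forms. C3-O4 drops to a single bond, and N9-C3 rises to a double bond. The three methyl groups stay on Si1, the hydrogen stays on C3, and the aryl ring stays on N9 with its fluorine in place.

What is new in the product is a silicon-oxygen single bond and a carbon-nitrogen double bond: O4 now bears the silyl group and C3, and N9 now bears C3 and the aryl ring.

Geometries from B3LYP-D3(BJ)/def2-SVP; on them electronic energies in the gas phase, barriers from the reactant at its lowest located minimum. 18.7 kcal/mol at B3LYP/def2-SVP, 20.0 kcal/mol at B3LYP-D3(BJ)/def2-SVP: this step's barrier moves by +1.3 kcal/mol between the two. That move has a median of +1.0 kcal/mol in its class (92 steps computed alike) and runs from +0.5 kcal/mol to +1.4 kcal/mol in eight of ten: this step lies inside that span. Add the class's median to a barrier at B3LYP/def2-SVP: in eight of ten or more of these steps the sum lay within 0.5 kcal/mol of the barrier at B3LYP-D3(BJ)/def2-SVP; on a next step of the class allow for as much. On this step itself 18.7 kcal/mol with the median added gives 19.7 kcal/mol, 0.3 kcal/mol from the 20.0 kcal/mol at B3LYP-D3(BJ)/def2-SVP: within that allowance; with nothing added the two barriers lie 1.3 kcal/mol apart; this step is one of the 92 steps counted.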